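Notes to self on the ring opening of `O=[C:1]1[NH:4][CH2:2][NH:5]1`. As drawn, this is a ring of four atoms: the carbonyl carbon C1, the two ring nitrogens N4 and N5, and the methylene carbon C2. C1 carries the exocyclic oxygen and is bonded to both nitrogens. C2 bridges the same two nitrogens and carries two hydrogens. Each nitrogen has one hydrogen. The whole step is `O=[C:1]1[NH:4][CH2:2][NH:5]1>>[NH:4]=[CH2:2].O=[C:1]=[NH:5]`. Two ring bonds go: C2-N5 breaks and N4-C1 breaks. The other two ring bonds stay and pick up what is released: C2-N4 rises to a double bond in `C=N`, and N5-C1 rises to a double bond in `N=C=O`. The ring is split across into two small unsaturated molecules, and the reacting atoms at the saddle point form a ring of four atoms.

What would one guess from the drawing alone? The forecaster reasoned that such a splitting would go through a single saddle point, as one continuous motion. It expected the two breaking bonds to stretch unevenly all the same. The forecaster argued that stretching C2-N5 would put positive character on C2, which the lone pair of N4 could relieve, while the negative character on N5 could spread into the neighbouring carbonyl group. Stretching N4-C1 would, in the forecaster's view, leave N4 with a poorly supported lone pair and C1 leaning on N5 alone. The forecaster concluded that C2-N5 should go before N4-C1. For the height, the forecaster thought that opening the small ring should help, but that two strong single bonds to nitrogen would have to be given up for pi bonds worth about as much. The forecaster judged that the saddle point should sit midway, since a good deal of stretching would be needed before the pi systems set in.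

Now along the computed path. Conventions once, to keep me honest later: barriers are counted from the minimum at the reactant end of the path; unless something else is named they are given in electronic energy, in the gas phase, at B3LYP-D3(BJ)/def2-SVP; bond orders are Wiberg bond orders in the IAO basis and charges are IAO charges.

The place to look is the top of the profile, at the two breaking bonds side by side: at 34% of the stretch of the path in which the bonds change the electronic energy at B3LYP-D3(BJ)/def2-SVP in the gas phase is 43.2 kcal/mol above the minimum at the reactant end of the path, with C2-N5 at 2.20 Å (bond order 0.36), N4-C1 at 1.55 Å (0.77). The climb in the calculation comes out as a barrier of 43.2 kcal/mol in electronic energy above the minimum at the reactant end of the path at B3LYP-D3(BJ)/def2-SVP in the gas phase. A single-point energy on the same geometries gives a barrier of 45.7 kcal/mol in electronic energy above the minimum at the reactant end of the path at ωB97M-V/def2-TZVP//B3LYP-D3(BJ)/def2-SVP in the gas phase. On the height, the blind forecast of 40.0 kcal/mol for the barrier in electronic energy above the minimum at the reactant end of the path at B3LYP-D3(BJ)/def2-SVP in the gas phase lies 3.2 kcal/mol under the calculated value. The blind forecast that the transition state would be central holds: judged by how far the bond changes have come, the transition state is central.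

Next I check the product end of the stretch, asking what is still left of each ring bond there: at 99% of the stretch of the path in which the bonds change the electronic energy at B3LYP-D3(BJ)/def2-SVP in the gas phase is 17.9 kcal/mol above the minimum at the reactant end of the path, with C2-N5 at 2.92 Å (bond order 0.01), N4-C1 at 2.28 Å (0.12). Concerning the sequence, the blind forecast that C2-N5 would change before N4-C1 along the path holds: along the path N4-C1 lags behind C2-N5. As to how the profile is built, the forecast that the path would run in one stage holds: the path runs in one stage.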